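Which bonds have to break and which have to be made in `N#C[C@@:1]12[CH:3]=[CH:6][C@@H:10]([CH2:11][CH2:4]1)[C:2](C#N)=[C:5]2C#N>>N#C[c:1]1[cH:3][cH:6][cH:10][c:2](C#N)[c:5]1C#N.[CH2:11]=[CH2:4]`? As drawn, from left to right, this step is a retro-Diels-Alder loss of an alkene from a bicyclooctadiene to an arene. C1-C4 and C10-C11 break. C11-C4 rises to a double bond, and no two atoms become joined that were unjoined in the reactant. The reactant is a bicyclic molecule with C1 and C10 as its bridgeheads. Three bridges link them: C3 and C6, which share a double bond; C5 and C2, which share a second double bond; and the saturated pair C4 and C11, each a methylene group. Cyano groups stand on C1, C2 and C5, and C3, C6 and C10 each bear one hydrogen. C1 and C10 are the two stereocentres of the drawing. The product side holds two molecules. One is ethene, built from C4 and C11. The other is a benzene with three cyano groups on adjacent ring carbons, and C5 is the ring carbon between the other two that carry them. Its six-membered ring runs C1, C3, C6, C10, C2, C5. In that ring, C1-C3, C1-C5, C6-C10 and C10-C2 gain double-bond character. The two levels differ in how the energy is computed, not in the structures: the geometries are those of B3LYP-D3(BJ)/def2-SVP; the comparison is of electronic energies in the gas phase; by reaction energy is meant the difference between the separate, relaxed molecules of the two sides. At M06-2X/def2-TZVP this step's reaction energy is 2.0 kcal/mol; at ωB97M-V/def2-TZVP it is 5.2 kcal/mol, a shift of +3.2 kcal/mol. Over 174 counted steps of this class, shifts run from +2.9 kcal/mol to +3.8 kcal/mol in eight cases of ten, with a median of +3.3 kcal/mol; this step is among those counted and lies inside that span. On a further step of the class, add 3.3 kcal/mol to its reaction energy at M06-2X/def2-TZVP to estimate the one at ωB97M-V/def2-TZVP, give or take 0.5 kcal/mol, that span's farthest reach from its median; the margin tells how well the one level can stand in for the other in this class, not how accurate either is. On this step: 2.0 kcal/mol plus 3.3 kcal/mol gives 5.3 kcal/mol; the calculation at ωB97M-V/def2-TZVP has 5.2 kcal/mol; the difference, 0.1 kcal/mol, is inside the margin; if the 3.3 kcal/mol is left out, the gap comes to 3.2 kcal/mol.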